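A: The forecaster saw the structures, the bonds that change, the level and the medium, and it saw no number of the calculation.

B: Which structures?

A: Here is the step: `CO[C:6]1=[CH:8][C:3](=O)[C@@H:1]1C1OCCO1>>CO/[C:6]([CH:8]=[C:3]=O)=[CH:1]/C1OCCO1`.

B: Read it for me, atom by atom.

A: The left side has a four-membered ring of C1, C3, C8 and C6. C3 carries the carbonyl oxygen, C6 the methoxy group, C1 a dioxolane ring and C8 a hydrogen. Going to the right side, C3-C1 breaks, C3-C8 rises to a double bond, C6-C1 rises to a double bond and C8-C6 drops to a single bond.

A: As drawn, from left to right, this step is an electrocyclic ring opening of a cyclobutenone to a vinylketene.

B: What did the forecaster make of the groups?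

A: The forecaster reasoned that the methoxy group on C6 should help the conjugated system as it develops. It thought the dioxolane group on C1 would turn outward and cost little, but it mistook the direction: the drawn product has that group cis to the ketene, so the group turns inward. The forecaster argued that the ketene end would be a high-energy group, so the driving force should be small. The forecaster concluded with one figure for the free energy barrier.

B: And the geometry it pictured?

A: The forecaster pictured C3-C1 stretched past a single bond and still unbroken at the saddle point. The forecaster concluded that the transition state would be central, with the ring partly intact.

B: Now the calculation. How far does the breaking bond stretch?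

A: The optimised structures have a C3-C1 distance of 1.58 Å at the reactant end of the path and a C3-C1 distance of 2.22 Å at the transition state. The forecast of 2.12 Å for C3-C1 came out 0.10 Å too short, which counts as a hit.

B: What do the two carbons of that bond carry on the way there?

A: Bond orders are Wiberg bond orders in the IAO basis and charges are IAO charges, at B3LYP-D3(BJ)/def2-SVP. At the carbonyl carbon the calculation has 0.38 e on C3 at the reactant end of the path and 0.44 e on C3 at the transition state. The ring carbon bearing the dioxolane has -0.19 e on C1 at the reactant end of the path and -0.32 e on C1 at the transition state.

B: And the four bonds at the saddle point?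

A: The breaking bond stands at a C3-C1 bond order of 0.34, and the ring bond across from it at a C8-C6 bond order of 1.28. Beside these come a C3-C8 bond order of 1.38 and a C6-C1 bond order of 1.31. C3-C1 has made 66% of its change in bond order. As for the position along the path, the blind forecast that the transition state would be central does not hold: the saddle point is late.

B: How high is the climb?

A: Energies are given in free energy (harmonic, 1 M) at ωB97M-V/def2-TZVP//B3LYP-D3(BJ)/def2-SVP in the gas phase, unless something else is named, and a barrier is counted from the minimum at the reactant end of the path. The path has a single stage. The step carries a 5.7 kcal/mol reaction energy in free energy (harmonic, 1 M) between the minima at the two ends of the path at ωB97M-V/def2-TZVP//B3LYP-D3(BJ)/def2-SVP in the gas phase.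

B: What does a surrounding medium do to the height?

A: Going from the gas phase to the SMD (solvation model based on density) continuum model of toluene at B3LYP-D3(BJ)/def2-SVP, in electronic energy, raises the barrier, counted from the reactant at its lowest located minimum, by 1.6 kcal/mol. Going from the gas phase to the SMD (solvation model based on density) continuum model of acetonitrile at B3LYP-D3(BJ)/def2-SVP, in electronic energy, raises the barrier, counted from the reactant at its lowest located minimum, by 2.3 kcal/mol.

B: And the barrier itself, method by method?

A: With the saddle point and the minima on both sides kept as optimised at B3LYP-D3(BJ)/def2-SVP, the barrier in free energy (harmonic, 1 M) above the minimum at the reactant end of the path in the gas phase comes to 24.8 kcal/mol at B3LYP-D3(BJ)/def2-SVP, 26.6 kcal/mol at B3LYP/6-31G(d), 23.2 kcal/mol at B3LYP-D3(BJ)/def2-TZVP, 28.4 kcal/mol at M06-2X/6-31G(d) and 27.9 kcal/mol at ωB97M-V/def2-TZVP. The blind forecast of 27.0 kcal/mol for the barrier in free energy (harmonic, 1 M) above the minimum at the reactant end of the path at ωB97M-V/def2-TZVP//B3LYP-D3(BJ)/def2-SVP in the gas phase came out 0.9 kcal/mol too low, which counts as a hit.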